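In `CC(C)/[N:7]=[C:9](\C)[N:3]=[N+:4]=[N-:5]>>CC(C)[n:7]1[c:9](C)[n:3][n:4][n:5]1` one bond has to be made, N7-N5, and none has to be broken outright. The step drawn here, read from left to right, is an azide-tetrazole ring closure.

Read off the drawing, the reactant is an open chain. C9 carries a methyl group and is doubly bonded to N7, which bears the isopropyl group. C9 is also singly bonded to N3, the start of the azide unit N3, N4, N5. Within that unit N4 carries the formal positive charge and N5 the formal negative charge. N7 and N5 are the two ends of this chain, so joining them closes a ring. The ring of the product as drawn is five-membered, with four nitrogens and one carbon. In the product C9 still carries the methyl group and N7 the isopropyl group; C9 sits between N7 and N3 in the ring, and N5 is bonded to both N4 and N7.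

For the remaining bonds the calculation speaks through bond orders: the bond orders are of Wiberg's kind, in the IAO basis. The order of C9-N3 goes up, and the orders of N7-C9 and N4-N5 go down. That makes four bonds to keep in view.

Several matters are open at this stage. How high is the barrier to joining the two ends of the chain? Does the path pass through an intermediate? Where on the path does the transition state lie? Where along the stretch has the new bond come midway? And where does the product end stand relative to the reactant end?

For the energies, what follows is electronic energy at B3LYP-D3(BJ)/def2-SVP in the gas phase wherever nothing else is named, with each barrier counted from the minimum at the reactant end of the path. The height of the climb comes first. For this path the calculation finds a barrier of 13.2 kcal/mol in electronic energy above the minimum at the reactant end of the path at B3LYP-D3(BJ)/def2-SVP in the gas phase, and beside it stands a barrier of 13.7 kcal/mol in electronic energy above the minimum at the reactant end of the path at ωB97M-V/def2-TZVP//B3LYP-D3(BJ)/def2-SVP in the gas phase.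

The question of an intermediate has a short answer. The path has a single stage.

The next thing to locate is the saddle point itself. The transition state lies at 32% of the stretch of the path in which the bonds change. The pair of atoms to watch there is N7 and N5, the two ends of the chain: at 32% of the stretch of the path in which the bonds change the electronic energy at B3LYP-D3(BJ)/def2-SVP in the gas phase is 13.2 kcal/mol above the minimum at the reactant end of the path, with N7-N5 at 2.19 Å (bond order 0.33). Judged by how far the bond changes have come, the transition state is early.

The new bond can then be followed onward along the stretch. N7-N5 is half changed at 58% of the stretch of the path in which the bonds change.

Toward the close of the stretch, N7 and N5 are again what there is to look at: at 95% of the stretch of the path in which the bonds change the electronic energy at B3LYP-D3(BJ)/def2-SVP in the gas phase is 9.2 kcal/mol below the minimum at the reactant end of the path, with N7-N5 at 1.46 Å (bond order 1.10).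

The point at 95% of that stretch is not the path's end: its energy stands 8.4 kcal/mol above the minimum at the product end of the path. For the step as a whole, the calculation gives a -17.6 kcal/mol reaction energy in electronic energy between the minima at the two ends of the path at B3LYP-D3(BJ)/def2-SVP in the gas phase.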